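`C[S:1][O:8][C@@H:2](c1ccccc1)[C:9]#[CH:5]`

We have two bonds to settle on the board: C5-S1 forms and C2-O8 breaks, in `C[S:1][O:8][C@@H:2](c1ccccc1)[C:9]#[CH:5]>>C[S@:1]([CH:5]=[C:9]=[CH:2]c1ccccc1)=[O:8]`. Let us read the left side slowly. S1 carries a methyl group and is bonded to O8. O8 is bonded to C2, and C2 bears a phenyl ring, a hydrogen and the alkyne carbon C9, whose triple bond runs out to the terminal carbon C5. The two drawn bonds are joined by three more changes that we can read off the right side. C9-C2 rises to a double bond, O8-S1 rises to a double bond, and C5-C9 drops to a double bond. The stereo mark stands on C2 on the left and on S1 on the right. At the transition state the reacting atoms form a ring of five atoms.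

The step drawn here, read from left to right, is a [2,3]-sigmatropic rearrangement of a propargylic sulfenate to an allenyl sulfoxide.

One saddle point, then, and we want its barrier. How high is it, and what number do we quote when colleagues ask? What happens to that number when we swap the kind of energy, and what happens when we swap the level?

We start from a convention: unless something else is named, barriers are counted from the reactant at its lowest located minimum and given in electronic energy, in the gas phase, at ωB97M-V/def2-TZVP//B3LYP-D3(BJ)/def2-SVP. On that footing the calculation finds a barrier of 22.3 kcal/mol at ωB97M-V/def2-TZVP//B3LYP-D3(BJ)/def2-SVP in the gas phase, in electronic energy, above the reactant at its lowest located minimum.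

Now we walk through the kinds of energy. Zero-point energy is the vibrational energy that a molecule keeps even at its lowest vibrational state. With that term included we write down a barrier of 20.9 kcal/mol at ωB97M-V/def2-TZVP//B3LYP-D3(BJ)/def2-SVP in the gas phase, in electronic energy with zero-point energy, above the reactant at its lowest located minimum. Enthalpy comes next on the board, as a barrier of 20.7 kcal/mol at ωB97M-V/def2-TZVP//B3LYP-D3(BJ)/def2-SVP in the gas phase, in enthalpy, above the reactant at its lowest located minimum. For free energy we note a barrier of 21.0 kcal/mol at ωB97M-V/def2-TZVP//B3LYP-D3(BJ)/def2-SVP in the gas phase, in free energy (harmonic, 1 atm), above the reactant at its lowest located minimum. The treatment of low modes gives us a barrier of 21.0 kcal/mol at ωB97M-V/def2-TZVP//B3LYP-D3(BJ)/def2-SVP in the gas phase, in free energy (low modes after Grimme, 1 atm), above the reactant at its lowest located minimum. Then we turn to the standard state, which brings a barrier of 21.0 kcal/mol at ωB97M-V/def2-TZVP//B3LYP-D3(BJ)/def2-SVP in the gas phase, in free energy (harmonic, 1 M), above the reactant at its lowest located minimum. Both choices in place, we have a barrier of 21.0 kcal/mol at ωB97M-V/def2-TZVP//B3LYP-D3(BJ)/def2-SVP in the gas phase, in free energy (low modes after Grimme, 1 M), above the reactant at its lowest located minimum.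

Let us go back to electronic energy, keep the structures, and change the level of theory. One set of structures, the saddle point and the minima on both sides as optimised at B3LYP-D3(BJ)/def2-SVP, gives a barrier in electronic energy above the reactant at its lowest located minimum in the gas phase of 18.3 kcal/mol at B3LYP-D3(BJ)/def2-SVP, 17.0 kcal/mol at B3LYP/6-31G(d), 23.5 kcal/mol at M06-2X/def2-TZVP, 20.3 kcal/mol at PBE0-D3(BJ)/def2-SVP and 22.3 kcal/mol at ωB97M-V/def2-TZVP.

How does each one stand against the level of the geometry itself? We take them one at a time. With B3LYP-D3(BJ)/def2-SVP as the reference, B3LYP/6-31G(d)//B3LYP-D3(BJ)/def2-SVP gives a barrier, counted from the reactant at its lowest located minimum, that is 1.3 kcal/mol lower, in electronic energy in the gas phase. Then, with B3LYP-D3(BJ)/def2-SVP as the reference, M06-2X/def2-TZVP//B3LYP-D3(BJ)/def2-SVP gives a barrier, counted from the reactant at its lowest located minimum, that is 5.2 kcal/mol higher, in electronic energy in the gas phase. Then again, with B3LYP-D3(BJ)/def2-SVP as the reference, PBE0-D3(BJ)/def2-SVP//B3LYP-D3(BJ)/def2-SVP gives a barrier, counted from the reactant at its lowest located minimum, that is 2.0 kcal/mol higher, in electronic energy in the gas phase.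

Where does the step lead, once S1 holds C5 and the chain to C2 is drawn with its two double bonds?

The step has a reaction energy of 2.2 kcal/mol at B3LYP-D3(BJ)/def2-SVP in the gas phase, in electronic energy, between the minima at the two ends of the path.

It also has a reaction energy of -5.3 kcal/mol at ωB97M-V/def2-TZVP//B3LYP-D3(BJ)/def2-SVP in the gas phase, in electronic energy, between the minima at the two ends of the path.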